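What sits on or next to the reacting atoms in `C[N+:4](=[CH2:9])[CH2-:5].C[C:2]#[C:1]Br>>C[N:4]1[CH2:9][C:2](C)=[C:1](Br)[CH2:5]1`? In `[CH2:9]=[N+:4]([CH2-:5])C`, the central nitrogen N4 carries a methyl group and a positive formal charge. Its two neighbours, C9 and C5, are methylene carbons, each bearing two hydrogens. C9 is joined to N4 by a double bond and C5 by a single bond, and C5 carries a negative formal charge. In `C[C:2]#[C:1]Br`, C2 and C1 are joined by a triple bond; C2 carries a methyl group and C1 a bromine atom. The step drawn here, read from left to right, is a 1,3-dipolar cycloaddition of an azomethine ylide to an alkyne.

Which atoms gain new partners? Two bonds form, each from a methylene carbon of the ylide to a carbon of the alkyne. C9-C2 forms at the alkyne carbon with the methyl group. C5-C1 forms at the alkyne carbon with the bromine atom.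

What becomes of the bonds already present? C9-N4 drops to a single bond. C2-C1 drops from a triple to a double bond. N4 and C5 are joined by a single bond as drawn on both sides of the arrow.

What is new in the product? In `C[C:2]1=[C:1](Br)[CH2:5][N:4](C)[CH2:9]1` a five-membered ring has closed. Its nitrogen N4 is neutral as drawn, carries its methyl group and stands between the methylene carbons C9 and C5. The ring double bond joins C2, which bears the methyl group, to C1, which bears the bromine atom.

On geometries from B3LYP-D3(BJ)/def2-SVP throughout: electronic energies in the gas phase, with barriers from the complex of the two partners. At B3LYP-D3(BJ)/def2-SVP the saddle point lies 1.8 kcal/mol below the separated molecules and above the complex to which they first bind, 5.3 kcal/mol below them: the barriers here count from that complex. The depth of the complex is no sharp number here: in a double-zeta basis close partners borrow each other's basis functions, and that lowers both the complex and the transition state by a few kcal/mol against the separated molecules.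

This step's barrier reads 3.5 kcal/mol at B3LYP-D3(BJ)/def2-SVP and 4.2 kcal/mol at B3LYP-D3(BJ)/def2-TZVP, a move by +0.7 kcal/mol. The class's own record, 137 steps computed alike: a median move of +0.9 kcal/mol, eight of ten from +0.2 kcal/mol to +1.4 kcal/mol: this step lies inside that span. The barrier at B3LYP-D3(BJ)/def2-SVP with the class's median added came within 0.7 kcal/mol of the barrier at B3LYP-D3(BJ)/def2-TZVP in eight of ten or more of these steps: allow for as much on a next step of the class. For this step too the sum came within the allowance: 4.4 kcal/mol, 0.2 kcal/mol from its barrier at B3LYP-D3(BJ)/def2-TZVP; without the median added the miss is 0.7 kcal/mol; this step is itself among the 137 steps counted.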